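I start with the two molecules. One is `N=[C:7](N)[NH2:9]`, a central carbon C7 carrying three nitrogens, one of them N9. The other is `C/[CH:8]=[CH:3]\O`, where C8 bears a methyl group and C3 bears a hydroxyl group. The product is `[H]/N=[C:7](/N)[CH:8](C)[CH:3](O)[NH2:9]`.

I read off the changes. C8-C7 forms. C3-N9 forms. C7-N9 breaks. In the product C8 and C3 are joined by a single line, so C3-C8 drops to a single bond. In effect the two carbons slip in between C7 and N9. The reacting atoms C7, C8, C3 and N9 close a ring of four atoms at the transition state.

How high is the climb over such a ring? I want a number to lean on before I look at this case itself. For that I need a set of relatives, and I need to know what makes them relatives.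

The class is defined by the bonds that form, break and change their bond order (C8-C7 and C3-N9 form, C7-N9 breaks, and C3-C8 changes its bond order), by two reactant molecules and by the RGD1 data set, computed anew at B3LYP-D3(BJ)/def2-SVP; nothing else is shared by rule. The numbers of the class are counted over 47 of the reactions of this class from the RGD1 data set that we have computed anew, each with a path of our own that joins its two ends.

I also fix the convention now: barriers are counted from the complex of the two partners; unless something else is named they are given in electronic energy, in the gas phase, at ωB97M-V/def2-TZVP//B3LYP-D3(BJ)/def2-SVP.

Now the anchor. The set has a median barrier of the class of 56.5 kcal/mol in electronic energy above the complex of the two partners. Its cheap end is marked by a 10th-percentile barrier of the class of 45.6 kcal/mol. As for the energy between the ends, I note a median reaction energy of the class of -6.9 kcal/mol in electronic energy.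

What does that say for my reaction? Here the class card's estimate of 56.4 kcal/mol for the barrier in electronic energy above the complex of the two partners at ωB97M-V/def2-TZVP//B3LYP-D3(BJ)/def2-SVP in the gas phase, made without this reaction, came out 12.4 kcal/mol too low. How good is this way of estimating over the set? The count leaves a mean absolute error of 7.3 kcal/mol for the card's own estimate of the barrier in electronic energy (the median of the other members), each member left out in turn.

Next, this reaction's own energies. The calculation finds a barrier of 68.8 kcal/mol in electronic energy above the complex of the two partners at ωB97M-V/def2-TZVP//B3LYP-D3(BJ)/def2-SVP in the gas phase. From one end of the path to the other it has a reaction energy of -11.0 kcal/mol in electronic energy between the minima at the two ends of the path at ωB97M-V/def2-TZVP//B3LYP-D3(BJ)/def2-SVP in the gas phase.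

The lengths remain. Where do the two new bonds stand among the relatives? I find a median C8-C7 length of 1.78 Å at the transition states of the class and a median C3-N9 length of 2.02 Å. The tight end for the carbon-carbon bond is a 10th-percentile C8-C7 length of 1.60 Å.

Now bond by bond for my case. For the carbon-carbon bond, the class card's estimate of 1.80 Å for C8-C7 at the transition state, made without this reaction, came out 0.05 Å too long. For the new carbon-nitrogen bond, the class card's estimate of 2.02 Å for C3-N9 at the transition state, made without this reaction, came out exactly right. For the old carbon-nitrogen bond, the class card's estimate of 1.54 Å for C7-N9 at the transition state, made without this reaction, came out exactly right. The optimised saddle point itself shows 1.75 Å for C8-C7 and 2.02 Å for C3-N9 and 1.54 Å for C7-N9 at the transition state. Side by side, C7-N9 at the transition state, 1.54 Å, is shorter than C3-N9, 2.02 Å.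

Which bond has come how far? One convention is needed for that: bond orders are Wiberg bond orders in the IAO basis, at B3LYP-D3(BJ)/def2-SVP. Between the two new bonds, at the transition state, C3-N9 is less advanced than C8-C7. Against the bond that goes, at the transition state, C7-N9 is less advanced than C3-N9. Where on the path does the saddle point lie? By the calculation, the transition state is central.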